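The bonds at stake in `c1ccc([S:2][O:1][CH2:9][C:6]#[C:4]C2CCC2)cc1>>c1ccc([S@@:2]([C:4](C2CCC2)=[C:6]=[CH2:9])=[O:1])cc1` are two: C4-S2 has to form and C9-O1 has to break. The step drawn here, read from left to right, is a [2,3]-sigmatropic rearrangement of a propargylic sulfenate to an allenyl sulfoxide. Reading the left side, S2 carries the phenyl group and O1; O1 is joined to the methylene carbon C9; C9 is joined to C6; and C6 is triple-bonded to C4, which bears the cyclobutyl group. On the right, S2 carries the phenyl group, O1 and C4, and the chain of C4, C6 and C9 is drawn as an allene with a methylene end. O1-S2 and C6-C9 are drawn single on the left and double on the right; C4-C6 is drawn triple on the left and double on the right. At the saddle point the reacting atoms form a ring of five atoms: S2, O1, C9, C6 and C4.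

That saddle point and the minima on both sides were optimised at B3LYP-D3(BJ)/def2-SVP, and every other level in this discussion is a single point on those geometries. The structures alone leave these questions open. How high does the saddle point stand above the sulfenate, and how far does that number differ from level to level? On which side of zero does the reaction energy lie at each level? For the energies that follow, the level is B3LYP-D3(BJ)/def2-SVP in the gas phase, the energies are given in electronic energy and a barrier is counted from the reactant at its lowest located minimum, unless something else is named.

Three other levels stand beside that one, and the shifts come first. Going from B3LYP-D3(BJ)/def2-SVP to M06-2X/6-31G(d)//B3LYP-D3(BJ)/def2-SVP, in electronic energy in the gas phase, raises the barrier, counted from the reactant at its lowest located minimum, by 7.9 kcal/mol. The second single point brings another pairing of functional and basis set: going from B3LYP-D3(BJ)/def2-SVP to PBE0-D3(BJ)/def2-TZVP//B3LYP-D3(BJ)/def2-SVP, in electronic energy in the gas phase, lowers the barrier, counted from the reactant at its lowest located minimum, by 4.9 kcal/mol. The third completes the set of shifts: going from B3LYP-D3(BJ)/def2-SVP to ωB97X-D/def2-TZVP//B3LYP-D3(BJ)/def2-SVP, in electronic energy in the gas phase, moves the barrier, counted from the reactant at its lowest located minimum, by 0.9 kcal/mol: the two values count as about the same.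

With the shifts in place, the barriers themselves can be set out in the same order of levels, beginning from the level of the geometries: on the geometries optimised at B3LYP-D3(BJ)/def2-SVP, the saddle point's and those of the minima on both sides, the barrier in electronic energy above the reactant at its lowest located minimum in the gas phase comes to 23.9 kcal/mol at B3LYP-D3(BJ)/def2-SVP, 31.8 kcal/mol at M06-2X/6-31G(d), 19.0 kcal/mol at PBE0-D3(BJ)/def2-TZVP and 24.8 kcal/mol at ωB97X-D/def2-TZVP.

The remaining question concerns the two ends of the step, the sulfenate and the allenyl sulfoxide. At the level of the geometries, the calculation arrives at a reaction energy that comes to 7.6 kcal/mol in electronic energy between the reactant and the product, each at its lowest located minimum at B3LYP-D3(BJ)/def2-SVP in the gas phase. The first of the single points gives a reaction energy that comes to 10.5 kcal/mol in electronic energy between the reactant and the product, each at its lowest located minimum at M06-2X/6-31G(d)//B3LYP-D3(BJ)/def2-SVP in the gas phase. The second yields a reaction energy that comes to -4.9 kcal/mol in electronic energy between the reactant and the product, each at its lowest located minimum at PBE0-D3(BJ)/def2-TZVP//B3LYP-D3(BJ)/def2-SVP in the gas phase. The third of them returns a reaction energy that comes to -2.0 kcal/mol in electronic energy between the reactant and the product, each at its lowest located minimum at ωB97X-D/def2-TZVP//B3LYP-D3(BJ)/def2-SVP in the gas phase.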